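Follow the reaction `N#CC[C:7](=[O:8])[CH2:1][B:3]1OCCCO1>>N#CC[C:7]([O:8][B:3]1OCCCO1)=[CH2:1]` along its path: which bonds change, where does the transition state lie, and how high is the barrier?

C1 is a methylene carbon that carries B3 and is joined to the carbonyl carbon C7. O8 is the carbonyl oxygen on C7. On its other side C7 carries a methylene group bearing the cyano group. B3 is bonded to C1 and to two oxygens of a ring. Comparing the two sides of the drawing, B3-O8 forms and B3-C1 breaks. C1-C7 rises to a double bond, and C7-O8 drops to a single bond. The step drawn here, read from left to right, is a 1,3-shift of boron from carbon to oxygen in an alpha-boryl ketone.

From these structures the forecaster pictured one cyclic transition state with B3, C1, C7 and O8 all taking part at once. The forecaster reasoned that the stronger boron-oxygen bond should make the step exothermic. It reasoned that the cyano group should lower the barrier somewhat. It argued that the two oxygens on B3 would blunt the Lewis acidity of boron and that this would raise the barrier. The forecaster judged that its estimate of the barrier should balance these two effects. The forecaster expected the change at B3-O8 to run ahead of the change at B3-C1. It reasoned that bond formation to O8 should cost little, while cleaving B3-C1 should cost much. An exothermic step should not have a late transition state, and the forecaster concluded that this one would be central. It expected one smooth stage through the single transition state.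

For the calculation, the level is B3LYP-D3(BJ)/def2-SVP in the gas phase, the energies are given in electronic energy and a barrier is counted from the minimum at the reactant end of the path, unless something else is named. By bond order is meant the Wiberg bond order in the IAO basis.

Take the distances from B3 to O8 and from B3 to C1. Once 25% of the stretch of the path in which the bonds change lies behind, the electronic energy at B3LYP-D3(BJ)/def2-SVP in the gas phase has come to 28.1 kcal/mol above the minimum at the reactant end of the path; B3-O8 measures 1.92 Å (bond order 0.29), B3-C1 measures 1.65 Å (0.82).

Where does the transition state lie? The transition state is reached at 45% of the stretch of the path in which the bonds change. The blind forecast that the transition state would be central holds: judged by how far the bond changes have come at the transition state, 47% on average (under 40% early, over 60% late), the transition state is central; the per cent of the stretch says where it lies on the way, which is another measure.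

The height of that transition state is the next thing to ask for. The calculation puts the climb at a 32.4 kcal/mol barrier at ωB97M-V/def2-TZVP//B3LYP-D3(BJ)/def2-SVP in the gas phase, in electronic energy, above the minimum at the reactant end of the path. Along the path itself the climb comes out as a 34.3 kcal/mol barrier at B3LYP-D3(BJ)/def2-SVP in the gas phase, in electronic energy, above the minimum at the reactant end of the path. The blind forecast of 22.0 kcal/mol for the barrier in electronic energy above the minimum at the reactant end of the path at B3LYP-D3(BJ)/def2-SVP in the gas phase was 12.3 kcal/mol too low.

And what of the sequence at B3? B3-O8 has made half of its change by 41% of the stretch of the path in which the bonds change; B3-C1 has made half of its change by 49% of that stretch. At the transition state, B3-O8 is further along than B3-C1. The blind forecast that B3-O8 would change before B3-C1 along the path has the numbers leaning in its favour: they put B3-O8 ahead, though not by enough on every measure for a firm call.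

On the shape of the path, the forecast that the path would run in one stage holds: the path has a single stage.

Return now to B3 with O8 and with C1. Once 100% of the stretch of the path in which the bonds change lies behind, the electronic energy at B3LYP-D3(BJ)/def2-SVP in the gas phase has come to 1.6 kcal/mol below the minimum at the reactant end of the path; B3-O8 measures 1.39 Å (bond order 0.95), B3-C1 measures 2.68 Å (0.02).

At 100% of that stretch the path is not yet at its end: the energy there lies 6.8 kcal/mol above the minimum at the product end of the path. The calculation gives a reaction energy of -8.4 kcal/mol at B3LYP-D3(BJ)/def2-SVP in the gas phase, in electronic energy, between the minima at the two ends of the path.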